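`O=C[C:3]([CH:8]=[CH2:7])=[CH2:9].c1coc(C[CH:4]=[O:1])c1`

The diene carries a formyl group on C3, the carbon that joins its two alkene units. C9 is the methylene end next to that carbon, and C8 and C7 form the vinyl arm. The aldehyde has a furan ring joined through a methylene group to its carbonyl carbon C4, and O1 is the carbonyl oxygen. The step as drawn is `O=C[C:3]([CH:8]=[CH2:7])=[CH2:9].c1coc(C[CH:4]=[O:1])c1>>O=C[C:3]1=[CH:8][CH2:7][O:1][C@H:4](Cc2ccco2)[CH2:9]1`. Two new bonds form, C9-C4 and C7-O1. The product is a six-membered ring containing O1. The transition state is endo.

The step drawn here, read from left to right, is a hetero-Diels-Alder reaction of a diene with a heterodienophile.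

The forecaster reasoned that the formyl group would leave the diene electron-poor. The forecaster judged that neither partner was a strong donor and that the orbital gap would be wide. The barrier should then lie above that of a matched all-carbon cycloaddition. For the energy of the whole step, the forecaster reasoned that two pi bonds would be traded for two sigma bonds. It argued that the strong carbonyl pi bond would make this exchange less favourable than in an all-carbon cycloaddition. The forecaster concluded that the step would run moderately downhill.

The setting, unless another is named: electronic energy, ωB97M-V/def2-TZVP//B3LYP-D3(BJ)/def2-SVP, the gas phase, with a barrier measured from the separated molecules. The calculation finds a barrier of 22.4 kcal/mol above the separated molecules, in electronic energy at ωB97M-V/def2-TZVP//B3LYP-D3(BJ)/def2-SVP in the gas phase. The blind forecast of 27.0 kcal/mol for the barrier in electronic energy above the separated molecules at ωB97M-V/def2-TZVP//B3LYP-D3(BJ)/def2-SVP in the gas phase was 4.6 kcal/mol too high.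

The same saddle point can be quoted in other kinds of energy. Next comes a barrier of 24.4 kcal/mol above the separated molecules, in electronic energy with zero-point energy at ωB97M-V/def2-TZVP//B3LYP-D3(BJ)/def2-SVP in the gas phase. Enthalpy gives a barrier of 23.4 kcal/mol above the separated molecules, in enthalpy at ωB97M-V/def2-TZVP//B3LYP-D3(BJ)/def2-SVP in the gas phase. The harmonic treatment of free energy gives a barrier of 38.7 kcal/mol above the separated molecules, in free energy (harmonic, 1 atm) at ωB97M-V/def2-TZVP//B3LYP-D3(BJ)/def2-SVP in the gas phase. The treatment of low modes after Grimme gives each vibration an entropy between that of a harmonic oscillator and that of a free rotor, closer to the rotor the softer the vibration, while zero-point energy and enthalpy stay harmonic. That treatment yields a barrier of 39.1 kcal/mol above the separated molecules, in free energy (low modes after Grimme, 1 atm) at ωB97M-V/def2-TZVP//B3LYP-D3(BJ)/def2-SVP in the gas phase. On the other standard state it yields a barrier of 37.2 kcal/mol above the separated molecules, in free energy (low modes after Grimme, 1 M) at ωB97M-V/def2-TZVP//B3LYP-D3(BJ)/def2-SVP in the gas phase.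

Now the same geometries at other levels. With the saddle point and the minima on both sides kept as optimised at B3LYP-D3(BJ)/def2-SVP, the barrier in electronic energy above the separated molecules in the gas phase comes to 16.2 kcal/mol at B3LYP-D3(BJ)/def2-SVP, 26.7 kcal/mol at B3LYP/6-31G(d), 20.3 kcal/mol at M06-2X/6-311+G(d,p), 17.7 kcal/mol at PBE0-D3(BJ)/def2-TZVP and 22.4 kcal/mol at ωB97M-V/def2-TZVP.

A solvent model comes last. At B3LYP-D3(BJ)/def2-SVP, in electronic energy, the SMD (solvation model based on density) continuum model of acetonitrile in place of the gas phase raises the barrier, counted from the separated molecules, by 1.1 kcal/mol.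

The path ends with a -27.2 kcal/mol reaction energy between the minima at the two ends of the path, in electronic energy at ωB97M-V/def2-TZVP//B3LYP-D3(BJ)/def2-SVP in the gas phase. The relaxed molecules give a -33.7 kcal/mol reaction energy between the separate, relaxed molecules of the two sides, in electronic energy at ωB97M-V/def2-TZVP//B3LYP-D3(BJ)/def2-SVP in the gas phase. The blind forecast of -17.0 kcal/mol for the reaction energy in electronic energy between the separate, relaxed molecules of the two sides at ωB97M-V/def2-TZVP//B3LYP-D3(BJ)/def2-SVP in the gas phase was 16.7 kcal/mol too high.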